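Start at the reactant end of the path, with every bond as drawn. The step reads `CC(=O)[CH:1]=[N+:3]=[N-:7].CC(C)N(C)[C:4]#[N:9]>>CC(=O)[C@@H:1]1[N:3]=[N:7][N:9]=[C:4]1N(C)C(C)C`. On the left stand two molecules. In the first, C1 carries a hydrogen and a carbonyl group and is joined by a double bond to N3, and N3 is joined by a double bond to the terminal N7, with the formal positive charge on N3 and the negative one on N7. In the second, C4 is joined by a triple bond to N9, and its other bond goes to a nitrogen atom bearing a methyl and an isopropyl group.

The step drawn here, read from left to right, is a 1,3-dipolar cycloaddition of a diazo compound to a cyano group.

Which bonds have to change on the way to the right-hand side? Reading the labels across the arrow, C1-C4 forms and N7-N9 forms: two new bonds. C1, N3, N7, N9 and C4 then make up a ring of five atoms in the drawn product. C1-N3 drops to a single bond. C4-N9, a triple bond on the left, is drawn as a double bond on the right. The carbonyl group stays on C1, and the substituted nitrogen stays on C4.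

The rest is a matter for the calculation, which traces the atoms from one end of the path to the other. The level is B3LYP-D3(BJ)/def2-SVP in the gas phase, the energies are given in electronic energy and a barrier is counted from the complex of the two partners, unless something else is named. Bond orders are Wiberg bond orders in the IAO basis and charges are IAO charges.

The atoms to watch are C1 and C4, and N7 and N9, the two pairs that end up bonded. How far apart are they near the start of the stretch of the path in which the bonds change, and what is the energy there? 2% into the stretch of the path in which the bonds change, the electronic energy at B3LYP-D3(BJ)/def2-SVP in the gas phase stands at 17.6 kcal/mol above the complex of the two partners; C1-C4 is 2.56 Å long (bond order 0.06), N7-N9 is 2.46 Å long (0.05).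

The next place to ask about is the saddle point between the two ends. Where does the transition state lie? The transition state comes at 42% of the stretch of the path in which the bonds change. How far have the bond changes come there? Judged by how far the bond changes have come at the transition state, 36% on average (under 40% early, over 60% late), the transition state is early; the per cent of the stretch says where it lies on the way, which is another measure. Along the path the bonds change in one stage.

How high is the barrier to that transition state? The calculation gives a 29.4 kcal/mol barrier above the complex of the two partners, in electronic energy at B3LYP-D3(BJ)/def2-SVP in the gas phase. Beside it stands a 31.6 kcal/mol barrier above the complex of the two partners, in electronic energy at ωB97M-V/def2-TZVP//B3LYP-D3(BJ)/def2-SVP in the gas phase.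

Now back to C1-C4 and N7-N9. What lengths and bond orders do they have close to the end of the stretch? 99% into the stretch of the path in which the bonds change, the electronic energy at B3LYP-D3(BJ)/def2-SVP in the gas phase stands at 0.8 kcal/mol below the complex of the two partners; C1-C4 is 1.54 Å long (bond order 0.95), N7-N9 is 1.48 Å long (1.05).

The point at 99% of that stretch is not the path's end: its energy stands 6.3 kcal/mol above the minimum at the product end of the path. The step has a reaction energy of -7.1 kcal/mol between the minima at the two ends of the path, in electronic energy at B3LYP-D3(BJ)/def2-SVP in the gas phase.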